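`CC/[CH:7]=[N+:6](/C)[O-:4].FC[C:2]#[CH:9]>>CC[C@@H:7]1[N:6](C)[O:4][CH:9]=[C:2]1CF`

`CC/[CH:7]=[N+:6](/C)[O-:4].FC(F)(F)C[C:2]#[CH:9]>>CC[C@H:7]1[N:6](C)[O:4][CH:9]=[C:2]1CC(F)(F)F`

Each of the two reactions drawn here, read from left to right, is a 1,3-dipolar cycloaddition of a nitrone to an alkyne.

One group separates the fluoro member from the trifluoromethyl member: the fluoro member carries a lone fluorine on the methylene carbon of the alkyne, and the trifluoromethyl member carries a trifluoromethyl group on that same carbon. This methylene carbon is bonded straight to C2, one of the two alkyne carbons that end up in the ring, which puts the changed group one atom away from the reacting atoms. The nitrone is the same in both members. Its C7 holds an ethyl group and a hydrogen and is double-bonded to N6; N6 carries a methyl group and a formal positive charge, and O4 on N6 carries the formal negative charge. The alkyne is terminal: C9 holds a hydrogen, and C2 holds the methylene carbon. In both members two bonds form, C7-C2 and O4-C9, and no bond breaks as drawn. C7-N6 drops to a single bond, and C2-C9, a triple bond in the alkyne, stands as a double bond in the product. Each product is a neutral five-membered ring of C7, N6, O4, C9 and C2, with the methylene carbon and its group on C2 and the ethyl group on C7.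

The two barriers have the same kind of zero: the separated molecules; which barrier is the lower is said only for gaps over 1.0 kcal/mol; all barriers here come from one level, B3LYP-D3(BJ)/def2-SVP, in the gas phase; the geometries come from B3LYP-D3(BJ)/def2-SVP for both kinds of energy, the harmonic frequencies from the same level; 298.15 K and 1 atm, ideal gas, are the conditions of the free energies; at the saddle point the two molecules move as one: of two molecules' translation and rotation only one molecule's is left, and the free energy counts that loss where the electronic energy does not.

The fluoro member's barrier stands at 5.4 kcal/mol and the trifluoromethyl member's at 8.0 kcal/mol in electronic energy, a gap of 2.6 kcal/mol with the fluoro member as the lower.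

In free energy one finds a barrier of 19.0 kcal/mol for the fluoro member and of 21.6 kcal/mol for the trifluoromethyl member: the fluoro member has the lower barrier, by 2.6 kcal/mol.

The barriers move by +13.6 kcal/mol for the fluoro member and by +13.6 kcal/mol for the trifluoromethyl member between electronic energy and free energy: taken as the trifluoromethyl member's barrier less the fluoro member's, the gap is +2.6 kcal/mol before the change and after, the same to the tenth.

Among 332 counted pairs that 337 reactions of the class form, a single barrier moves by a median of 13.5 kcal/mol, the gap of a pair by a median of 0.4 kcal/mol, signs left aside; eight of ten gaps stay within 0.9 kcal/mol; among the 222 pairs with a called gap in electronic energy the order is the same in free energy for 196, the other way round for none and too close to call for 26; this pair is among those counted.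

With a further pair of the class in view, the gap in electronic energy stands for the gap in free energy, give or take 0.9 kcal/mol in eight cases of ten; against a gap's 0.4 kcal/mol, a barrier's own median move is 13.5 kcal/mol: twice as much or more; the 0.9 kcal/mol comes from the spread of the gaps' moves and says nothing of the error of the harmonic treatment.

Worked on this pair: a move of 0.0 kcal/mol, within the allowance of 0.9 kcal/mol; the pair's order holds: the fluoro member has the lower barrier in electronic energy and in free energy.

How often such an estimate holds was counted on some computed cases of the class; for further cases it may hold less often.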